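`C/[C:5](=[CH:4]/[C:1](c1ccco1)=[O:2])[O:7][CH:8]=O>>C[C:5](/[CH:4]=[C:1](/c1ccco1)[O:2][CH:8]=O)=[O:7]`

`COC(OC)[C:1](=[O:2])/[CH:4]=[C:5](/C)[O:7][CH:8]=O>>COC(OC)/[C:1]([O:2][CH:8]=O)=[CH:4]/[C:5](C)=[O:7]`

The pair shown is made of two reactions of a single class: from left to right as drawn, a 1,5-shift of an acyl group between the two oxygens of an enol ester of a 1,3-dicarbonyl compound each time.

The single change between the two reactions is the group on C1: a 2-furyl group in the 2-furyl member, a dimethoxymethyl group in the dimethoxymethyl member. The left-hand side of each reaction is an enol formate with its carbonyl oxygen O2 on C1 and its ester oxygen O7 on C5, the methyl-bearing carbon; the formyl carbon C8 is bonded to O7. The right-hand side is the isomeric enol formate, with C8 bonded to O2 and a ketone carbonyl at C5. In both members O2-C8 forms and O7-C8 breaks. C1-C4 rises to a double bond, and C5-O7 rises to a double bond. O2-C1 drops to a single bond, and C4-C5 drops to a single bond. The varied group stands on C1 on both sides of each reaction. C1 is itself an atom whose bonds change, and it is next to O2, an end of the new bond to C8. From O7, the atom that parts from C8, the group is further off: C4 and C5 lie between O7 and C1.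

The reaction energies compared come from the single level B3LYP-D3(BJ)/def2-SVP, for the gas phase; both reaction energies are defined alike: the difference between the reactant and the product, each at its lowest located minimum, with the left-hand side subtracted; lower means further towards the negative; at 1.0 kcal/mol or less apart, two reaction energies are too close to call; reactants and products keep the structures optimised at B3LYP-D3(BJ)/def2-SVP, where their harmonic frequencies are computed as well; zero-point correction means adding, for each molecule, the energy that its harmonic vibrations keep at absolute zero.

In electronic energy the 2-furyl member shows a reaction energy of 0.2 kcal/mol, the dimethoxymethyl member one of -1.4 kcal/mol; the dimethoxymethyl member's reaction energy is the lower of the two, by 1.6 kcal/mol.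

The 2-furyl member's reaction energy in the zero-point-corrected energy amounts to -0.1 kcal/mol, the dimethoxymethyl member's to -1.3 kcal/mol: a difference of 1.2 kcal/mol, and the dimethoxymethyl member lies lower.

Run the dimethoxymethyl member's reaction forwards and the 2-furyl member's backwards, on paper: the energy of that exchange is the dimethoxymethyl member's reaction energy less the 2-furyl member's.

On going from electronic energy to the zero-point-corrected energy the reaction energy of the 2-furyl member shifts by -0.3 kcal/mol, the one of the dimethoxymethyl member by +0.1 kcal/mol; that takes the difference from -1.6 kcal/mol to -1.2 kcal/mol: a change of 0.4 kcal/mol.

Within the class (294 counted pairs from 224 reactions), 0.1 kcal/mol is the median size of a difference's change, 0.3 kcal/mol that of a reaction energy's shift; in eight pairs out of ten the change is 0.3 kcal/mol or less; ranking is possible in electronic energy for 76 pairs: in the zero-point-corrected energy the ranking comes out the same in 69, opposite in none, too close to call in 7; this pair is part of that count.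

Given a further pair from this class, the difference in the zero-point-corrected energy can be put equal to the one in electronic energy, a rule that is off by 0.3 kcal/mol or less eight times out of ten; in 69 of the 76 ranked pairs the lower member stays the same; for a single reaction energy the median shift is 0.3 kcal/mol, two times the difference's 0.1 kcal/mol or more; the counts compare one setting with the other and give no verdict on the harmonic treatment.

In this pair the difference changes by 0.4 kcal/mol, outside the rule's 0.3 kcal/mol; in electronic energy as in the zero-point-corrected energy, the lower reaction energy belongs to the dimethoxymethyl member.

How often such an estimate holds was counted on some computed cases of the class; for further cases it may hold less often.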